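I put down a drawing and read its named atoms one by one: `C=C([C:2](N)=[C:8]=[CH2:4])[NH:7]C>>C=C1[C-:2](N)[C:8](=[CH2:4])[NH+:7]1C`. This is the first reaction. Four atoms carry labels. C2 is a carbon with an amino group on it. It holds a double bond to C8 on one side and a single bond to an unlabelled carbon on the other side. C8 is the middle carbon of an allene, with two double bonds and no hydrogen. C4 is the methylene end of that allene. N7 is a nitrogen with one methyl group and one hydrogen. It is bonded to the unlabelled carbon next to C2, and that carbon carries a methylene group of its own by a double bond. I commit to that map: an allene, an amino group, a second alkene and a methylamino group, all in one open chain.

Now the change. N7-C8 forms. It is the one new bond, and nothing breaks. C8-C2 drops to a single bond. The methylene C4 stays on C8 by a double bond in both drawings. I walk the ring in the product: N7, C8, C2, the unlabelled carbon, back to N7. The product is a four-membered ring. Two methylene groups are attached to it by double bonds, C4 on C8 and the other on the unlabelled ring carbon. N7 now has four bonds and a positive formal charge. It keeps its methyl group and its hydrogen. C2 has three bonds and a negative formal charge. It keeps its amino group. New at the end: a ring and a pair of opposite formal charges. Gone: the allene. I count the bonds to hydrogen in the reactant: two on C4, two on the other methylene, two on the amino group, one on N7, three on the methyl group. Ten. Every one of them is still there in the product.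

Next drawing: `CN(C[C:14](N)=[CH2:11])[CH:1]([OH:6])[O:3]C>>CN(C[C:14](N)([O:3]C)[CH3:11])[CH:1]=[O:6]`. This is the second reaction. Five atoms carry labels. C1 is a carbon with one hydrogen and three heteroatoms on it: the hydroxyl oxygen O6, the methoxy oxygen O3 and an unlabelled nitrogen. H6 is the hydroxyl hydrogen on O6. O3 bears a methyl group. The unlabelled nitrogen has a methyl group too, and a methylene link that runs to C14. C14 carries an amino group and a double bond to C11. C11 is a methylene end.

The change, bond by bond. Two bonds break. O6-H6 breaks, and C1-O3 breaks. Two bonds form. C11-H6 forms, and C14-O3 forms. C1-O6 rises to a double bond. C14-C11 drops to a single bond. I trace the reacting atoms: C1, O6, H6, C11, C14, O3, back to C1. At the transition state they form a ring of six atoms. At the end C1 is the carbon of a formyl group on nitrogen, a formamide. C11 is a methyl group, and H6 is its third hydrogen. C14 has four single bonds: to the amino group, to O3 with its methyl group, to C11 and to the methylene link. The hydroxyl group and the alkene are gone. The product is an open chain, like the reactant. I count the bonds to hydrogen in the reactant: two on C11, two on the amino group, two on the link, three on each of the two methyl groups, one on C1, one on O6. Fourteen. The product has fourteen again, with the hydrogen on carbon where it was on oxygen.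

Side by side. Both reactants are open chains with an amino group on an alkene carbon. Both have a methyl-bearing nitrogen. In both, a heteroatom ends up bonded to a carbon that started in a double bond. In the first reaction it is nitrogen, in the second oxygen. The first reaction makes a ring and formal charges; the second has neither in its product. The first reaction breaks nothing; the second breaks two bonds and makes two. The first reactant has no oxygen at all. The second moves a hydrogen from an oxygen and a methoxy group from a carbon to the alkene.

Sorting the pair by what goes in, what comes out and where hydrogen stands, one or more of the bonds that form or break in the second reaction end at a hydrogen atom, in the first reaction none does; both start from one molecule and end as one. Each barrier is counted from the minimum at the reactant end of the path; all stand at ωB97M-V/def2-TZVP on geometries from B3LYP-D3(BJ)/def2-SVP in the gas phase. Zero-point and thermal terms come from a frequency calculation at B3LYP-D3(BJ)/def2-SVP, at 298.15 K. The barrier of the first reaction, kind by kind, in kcal/mol: 39.4 (electronic energy), 38.1 (with zero-point energy), 37.7 (enthalpy), 39.0 (free energy, harmonic, 1 atm), 38.7 (free energy, low modes after Grimme, 1 M). For the second reaction, in kcal/mol: 39.9 in electronic energy, 36.7 with zero-point energy, 36.4 as an enthalpy, 37.4 as a free energy (harmonic, 1 atm), 37.1 as a free energy (low modes after Grimme, 1 M). Moving the standard state from 1 atm to 1 M leaves both free-energy barriers as they are: in each reaction one species goes in and one saddle point comes out. Apart from the standard state, the last step moves the first reaction's barrier by about -0.2 and the second's by about -0.3 kcal/mol: the low modes' treatment after Grimme.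

With a ring closure on one side and a swap of hydrogen and methoxy group on the other, in electronic energy the two barriers lie within 1.0 kcal/mol of each other; in free energy (low modes after Grimme, 1 M) the first reaction's is the higher by 1.6 kcal/mol. Next, ring closure against hydrogen shift: zero-point energy shifts the second reaction's barrier by -3.2 and the first reaction's by -1.3 kcal/mol; 1.9 kcal/mol lies between the two steps, and the lower one is the second reaction's. I hold my two counts of bonds to hydrogen next to the calculation: above 2,500 cm-1 the first reaction has ten modes in the reactant and ten at the saddle point, the second fourteen and thirteen; in both the first count equals the number of bonds to hydrogen atoms; the second reaction has one such mode fewer at its saddle point and one bond to hydrogen that breaks, O6-H6; the first reaction has none fewer and none that breaks. O6-H6 is the bond to hydrogen that breaks, and the first reaction's zero-point step has 0.0 from the modes above 2,500 cm-1 and -1.3 kcal/mol from all other modes together, the second's -5.8 and +2.6 kcal/mol: the part of the modes above 2,500 cm-1 is the lower in the second reaction, by 5.8 kcal/mol. In my pair, one ring closure and one hydrogen shift, the zero-point step is the lower where a hydrogen is among the atoms whose bonds form or break, as in 79 of 100 pairs of this kind. The modes above 2,500 cm-1 are the stretches of the bonds to hydrogen; in the second reaction the hydrogen whose bond breaks has no such stretch at the saddle point, and that stretch's zero-point energy comes off the barrier. For the ring closure between the methylamino nitrogen and the allene carbon, the first reaction's zero-point step, -1.3 kcal/mol, lies between the first and the last tenth of the 5,257 reactions from one molecule with no hydrogen among the atoms whose bonds form or break: median -1.9, first and last tenth -3.3 and -0.8 kcal/mol. Then the hydroxyl hydrogen that ends on carbon: -3.2 kcal/mol is the second reaction's zero-point step; the 107 reactions from one molecule, where a hydrogen goes from oxygen to carbon, have a median of -4.3, with the first tenth at -5.5 and the last at -3.0 kcal/mol: it lies between the two tenths.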